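How high is the barrier for this step, and does that number depend on the method I pick?

Start with what sits on the reacting atoms in `C[C@:1]12[CH:5]=[CH:4][C@H:8]([C:2](=O)[O:6]1)[C:7](CO)=[CH:9]2>>C[c:1]1[cH:5][cH:4][cH:8][c:7](CO)[cH:9]1.O=[C:2]=[O:6]`. C1 carries the methyl group and the ring oxygen O6. C8 carries one hydrogen and the carbonyl carbon C2. Its neighbour C7 bears the hydroxymethyl group and a double bond to C9, and another double bond joins C4 and C5. The drawing has C8-C2 and C1-O6 breaking, so C2 and O6 leave as carbon dioxide and the six remaining ring carbons make a benzene ring.

As drawn, from left to right, this step is a retro-Diels-Alder loss of carbon dioxide from the bicyclic adduct of a 2-pyrone and an alkyne.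

The forecaster reasoned that two sigma bonds must stretch before the new ring gains anything, and it concluded that this stretching would set the barrier. The forecaster thought the methyl group and the pull toward the benzene ring would keep the barrier from climbing further. The forecaster argued that the new ring and a free carbon dioxide molecule would outweigh the lost sigma bonds and the ester, and it expected a strongly exothermic step.

Your question has several correct answers for this one saddle point, so we begin by fixing what we quote. Energies are given in electronic energy at ωB97M-V/def2-TZVP//B3LYP-D3(BJ)/def2-SVP in the gas phase, unless something else is named, and a barrier is counted from the reactant at its lowest located minimum. The height of the saddle point comes out as a 16.0 kcal/mol barrier in electronic energy above the reactant at its lowest located minimum at ωB97M-V/def2-TZVP//B3LYP-D3(BJ)/def2-SVP in the gas phase. The blind forecast of 27.0 kcal/mol for the barrier in electronic energy above the reactant at its lowest located minimum at ωB97M-V/def2-TZVP//B3LYP-D3(BJ)/def2-SVP in the gas phase was 11.0 kcal/mol too high.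

Now hold the structures still and change the method. Keeping the structures of the saddle point and of the minima on both sides as B3LYP-D3(BJ)/def2-SVP gave them, the barrier in electronic energy above the reactant at its lowest located minimum in the gas phase is 10.7 kcal/mol at B3LYP-D3(BJ)/def2-SVP, 11.0 kcal/mol at B3LYP/6-31G(d), 16.4 kcal/mol at M06-2X/6-31G(d), 14.1 kcal/mol at PBE0-D3(BJ)/def2-SVP and 16.0 kcal/mol at ωB97M-V/def2-TZVP. Take each alternative in turn. For the first, set against B3LYP-D3(BJ)/def2-SVP, B3LYP/6-31G(d)//B3LYP-D3(BJ)/def2-SVP moves the barrier, counted from the reactant at its lowest located minimum, by 0.3 kcal/mol, which counts as about the same, both in electronic energy in the gas phase. For the next one, set against B3LYP-D3(BJ)/def2-SVP, PBE0-D3(BJ)/def2-SVP//B3LYP-D3(BJ)/def2-SVP raises the barrier, counted from the reactant at its lowest located minimum, by 3.4 kcal/mol, both in electronic energy in the gas phase. And for the third, set against B3LYP-D3(BJ)/def2-SVP, M06-2X/6-31G(d)//B3LYP-D3(BJ)/def2-SVP raises the barrier, counted from the reactant at its lowest located minimum, by 5.7 kcal/mol, both in electronic energy in the gas phase.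

Last comes the medium, tried in two continuum models for each of two solvents. Going from the gas phase to a conductor-like polarizable continuum model of acetonitrile at B3LYP-D3(BJ)/def2-SVP, in electronic energy, moves the barrier, counted from the reactant at its lowest located minimum, by 0.3 kcal/mol, which counts as about the same, and going from the gas phase to the SMD (solvation model based on density) continuum model of acetonitrile at B3LYP-D3(BJ)/def2-SVP, in electronic energy, moves the barrier, counted from the reactant at its lowest located minimum, by 0.5 kcal/mol, which counts as about the same. Then going from the gas phase to a conductor-like polarizable continuum model of toluene at B3LYP-D3(BJ)/def2-SVP, in electronic energy, moves the barrier, counted from the reactant at its lowest located minimum, by 0.3 kcal/mol, which counts as about the same, and going from the gas phase to the SMD (solvation model based on density) continuum model of toluene at B3LYP-D3(BJ)/def2-SVP, in electronic energy, moves the barrier, counted from the reactant at its lowest located minimum, by 0.2 kcal/mol, which counts as about the same.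

That leaves where the step leads, with the benzene ring and carbon dioxide as its products. The path closes with a reaction energy in electronic energy between the minima at the two ends of the path at ωB97M-V/def2-TZVP//B3LYP-D3(BJ)/def2-SVP in the gas phase that comes to -44.8 kcal/mol. The geometry's own method shows a reaction energy in electronic energy between the minima at the two ends of the path at B3LYP-D3(BJ)/def2-SVP in the gas phase that comes to -52.0 kcal/mol. The calculation also reports a reaction energy in electronic energy between the separate, relaxed molecules of the two sides at ωB97M-V/def2-TZVP//B3LYP-D3(BJ)/def2-SVP in the gas phase that comes to -39.8 kcal/mol. The blind forecast of -38.0 kcal/mol for the reaction energy in electronic energy between the separate, relaxed molecules of the two sides at ωB97M-V/def2-TZVP//B3LYP-D3(BJ)/def2-SVP in the gas phase was 1.8 kcal/mol too high, which counts as a hit.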